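`C/[N+:9]([CH2-:4])=[CH:5]/C#N.CN(C)[CH:6]=[CH2:8]`

Let me start from the bonds. C5-C8 forms. C4-C6 forms. Those are the two new bonds, and I keep them fixed in my head while I look at the molecules.

The three-atom partner is `C/[N+:9]([CH2-:4])=[CH:5]/C#N`. C4 is a methylene end with a formal negative charge. N9 carries the formal positive charge and a methyl group. C5 bears the cyano group. The two-atom partner is `CN(C)[CH:6]=[CH2:8]`. C6 bears the dimethylamino group, and C8 is the plain methylene end. I join the ends as the labels say and I get `CN(C)[C@@H:6]1[CH2:4][N:9](C)[C@H:5](C#N)[CH2:8]1`. The ring as drawn has five members: C6, C4, N9, C5, C8. In the drawn structures C8-C6 drops to a single bond, and so does N9-C5. The shape of the transition state is exo.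

Now I need energies, and I fix the convention before anything else: barriers are counted from the separated molecules; unless something else is named they are given in electronic energy, in the gas phase, at B3LYP-D3(BJ)/def2-SVP. The saddle point and the minima on both sides were optimised at that level. Every other level is a single point on those geometries.

How high is the climb at the geometry's own level? I find a barrier in electronic energy above the separated molecules at B3LYP-D3(BJ)/def2-SVP in the gas phase that comes to 4.5 kcal/mol. What does ring closure give back? The answer is a -49.6 kcal/mol reaction energy in electronic energy between the separate, relaxed molecules of the two sides at B3LYP-D3(BJ)/def2-SVP in the gas phase.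

What is left when the dispersion term is taken away? The result is a barrier in electronic energy above the separated molecules at B3LYP/def2-SVP//B3LYP-D3(BJ)/def2-SVP in the gas phase that comes to 14.6 kcal/mol. As a shift, at B3LYP-D3(BJ)/def2-SVP, in electronic energy, the D3(BJ) dispersion term lowers the barrier, counted from the separated molecules, by 10.1 kcal/mol. The reaction energy there is a -41.5 kcal/mol reaction energy in electronic energy between the separate, relaxed molecules of the two sides at B3LYP/def2-SVP//B3LYP-D3(BJ)/def2-SVP in the gas phase.

Next I keep that name and change the basis set. What is the barrier now? On the same geometries I get a barrier in electronic energy above the separated molecules at B3LYP-D3(BJ)/def2-TZVP//B3LYP-D3(BJ)/def2-SVP in the gas phase that comes to 8.5 kcal/mol. Put as a shift, set against B3LYP-D3(BJ)/def2-SVP, B3LYP-D3(BJ)/def2-TZVP//B3LYP-D3(BJ)/def2-SVP raises the barrier, counted from the separated molecules, by 4.0 kcal/mol, both in electronic energy in the gas phase. For the whole step I get a -43.3 kcal/mol reaction energy in electronic energy between the separate, relaxed molecules of the two sides at B3LYP-D3(BJ)/def2-TZVP//B3LYP-D3(BJ)/def2-SVP in the gas phase.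

Then the next name with this basis set. The computed value is a barrier in electronic energy above the separated molecules at PBE0-D3(BJ)/def2-TZVP//B3LYP-D3(BJ)/def2-SVP in the gas phase that comes to 6.2 kcal/mol. Here set against B3LYP-D3(BJ)/def2-SVP, PBE0-D3(BJ)/def2-TZVP//B3LYP-D3(BJ)/def2-SVP raises the barrier, counted from the separated molecules, by 1.7 kcal/mol, both in electronic energy in the gas phase. The step as a whole has a -54.4 kcal/mol reaction energy in electronic energy between the separate, relaxed molecules of the two sides at PBE0-D3(BJ)/def2-TZVP//B3LYP-D3(BJ)/def2-SVP in the gas phase.

One level remains. What does it say of this step? I read a barrier in electronic energy above the separated molecules at M06-2X/def2-TZVP//B3LYP-D3(BJ)/def2-SVP in the gas phase that comes to 8.5 kcal/mol. In terms of the shift, set against B3LYP-D3(BJ)/def2-SVP, M06-2X/def2-TZVP//B3LYP-D3(BJ)/def2-SVP raises the barrier, counted from the separated molecules, by 4.0 kcal/mol, both in electronic energy in the gas phase. And the two sides of the step are separated by a -52.9 kcal/mol reaction energy in electronic energy between the separate, relaxed molecules of the two sides at M06-2X/def2-TZVP//B3LYP-D3(BJ)/def2-SVP in the gas phase.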